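Start with what is drawn. The reactant is `CO[C:4](=O)[C@:5]1(C)[CH:2]=[CH:9][C:6](OC(C)C)=[CH:3]1`. Its ring has five carbons. C5 is the quaternary ring carbon: it carries the methyl group and the ester group, and C4 is the carbonyl carbon of that ester group. Going round the ring from C5 one meets C2, C9, C6 and C3, then C5 again. As drawn, C2-C9 and C6-C3 are the two ring double bonds. The isopropoxy group stands on C6. C2 and C3 are the two ring neighbours of C5, each with one hydrogen. C3 sits right next to C6, while C9 stands between C2 and C6.

Two rival paths start here, and in both C4-C5 breaks. The shift towards the group is `CO[C:4](=O)[C@:5]1(C)[CH:2]=[CH:9][C:6](OC(C)C)=[CH:3]1>>CO[C:4](=O)[C@@H:3]1[C:5](C)=[CH:2][CH:9]=[C:6]1OC(C)C`. There C4-C3 forms, and the ester group lands on the carbon beside C6. In the same step C5-C2 rises to a double bond, C6-C9 rises to a double bond, C3-C6 drops to a single bond and C9-C2 drops to a single bond. The shift to the remote carbon is `CO[C:4](=O)[C@:5]1(C)[CH:2]=[CH:9][C:6](OC(C)C)=[CH:3]1>>CO[C:4](=O)[C@H:2]1[C:5](C)=[CH:3][C:6](OC(C)C)=[CH:9]1`. There C4-C2 forms, and the ester group lands on the carbon two bonds away from C6. Here C5-C3 rises to a double bond, C9-C6 rises to a double bond, C2-C9 drops to a single bond and C6-C3 drops to a single bond. The methyl group stays on C5 and the isopropoxy group stays on C6 in both products. The whole fork is one question: which ring neighbour of C5 receives C4?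

The forecaster reasoned that the departing ester group would pull electron density out of the ring and leave a cationic pentadienyl fragment. That positive charge should sit at the termini and the central carbon of the chain. On the shift to the remote carbon C6 would be the central atom, and the isopropoxy oxygen should feed electrons straight into the ring. On the shift towards the group C6 would sit at a node of that fragment, and the oxygen could give only weak help. The forecaster thought that arrival at C3 would press the ester group against the neighbouring isopropoxy group, while arrival at C2 would keep the two apart. The forecaster expected that the shift to the remote carbon would have the lower barrier.

What follows is electronic energy at ωB97M-V/def2-TZVP on geometries from B3LYP-D3(BJ)/def2-SVP in the gas phase wherever nothing else is named, with each barrier counted from the reactant at its lowest located minimum. On the two barriers, the blind forecast that the shift to the remote carbon path would have the lower barrier does not hold: the barrier in electronic energy above the reactant at its lowest located minimum at ωB97M-V/def2-TZVP//B3LYP-D3(BJ)/def2-SVP in the gas phase on the shift to the remote carbon path, 32.2 kcal/mol, and that on the shift towards the group path, 33.2 kcal/mol, are about the same.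

Next, the two saddle points, one path at a time. The bond orders are of Wiberg's kind, in the IAO basis and the charges are IAO charges, at B3LYP-D3(BJ)/def2-SVP. Take the shift towards the group. C4-C3 has made 51% of its change in bond order at the transition state of the shift towards the group path, and C4-C5 has made 47% of its change in bond order. At the transition state of the shift towards the group path, C4-C3 and C4-C5 are about equally far along. Now the other path. C4-C2 has made 42% of its change in bond order at the transition state of the shift to the remote carbon path, and C4-C5 has made 54% of its change in bond order. With both saddle points in view, the transition state is central in both paths.

Now the heights of those two saddle points: the barrier in electronic energy above the reactant at its lowest located minimum at ωB97M-V/def2-TZVP//B3LYP-D3(BJ)/def2-SVP in the gas phase of the shift towards the group path and that of the shift to the remote carbon path lie 1.0 kcal/mol apart, which counts as about the same. The shift to the remote carbon path and the shift towards the group path lie too close to name a winner.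

What sets the two saddle points apart? Start with the bond that both paths break: the share of its change in bond order that C4-C5 has made at the transition state of the shift to the remote carbon path, 54%, is larger than that at the transition state of the shift towards the group path, 47%. The migrating carbon next: the charge on C4 at the transition state of the shift to the remote carbon path, 0.50 e, and that at the transition state of the shift towards the group path, 0.51 e, are about the same. Around it, the atom being left and the atom being reached come to C5 with a charge of 0.00 e at the transition state of the shift towards the group path and C3 with a charge of -0.19 e. The other path has C5 with a charge of 0.02 e at the transition state of the shift to the remote carbon path and C2 with a charge of -0.14 e. As for the two product rings, the reaction energy in electronic energy between the separate, relaxed molecules of the two sides at ωB97M-V/def2-TZVP//B3LYP-D3(BJ)/def2-SVP in the gas phase on the shift to the remote carbon path, -3.3 kcal/mol, is lower than that on the shift towards the group path, -1.9 kcal/mol. For the barriers once more, the barrier in electronic energy above the reactant at its lowest located minimum at B3LYP-D3(BJ)/def2-SVP in the gas phase on the shift to the remote carbon path, 29.0 kcal/mol, and that on the shift towards the group path, 29.5 kcal/mol, are about the same.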